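The reacting atoms of `N#CC/[CH:4]=[CH:5]/[CH2:8][O:6][C:1]#[N:7]>>N#CC[C@@H:4]([CH:5]=[CH2:8])[N:7]=[C:1]=[O:6]` run as a chain from C4 to N7, and a cyanomethyl group sits on C4, at one end of the carbon-carbon double bond. The step drawn here, read from left to right, is a [3,3]-sigmatropic rearrangement of an allylic cyanate or thiocyanate to an isocyanate or isothiocyanate.

What does the reactant hold? Five of its carbons form an unbranched chain, with a cyano group at one end and the cyanate group at the other. C4 and C5 each bear one hydrogen, and the double bond between them is drawn trans, with the cyanomethyl group on C4 and the methylene carbon C8 on C5. C8 is bonded to O6, O6 is bonded to C1, and C1 carries a triple bond to N7. The cyano group of the cyanomethyl substituent stands outside the reacting atoms and is drawn the same on both sides.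

Which bonds are made and lost outright? One bond forms and one breaks. N7-C4 forms, joining the two ends of the reacting chain. O6-C8 breaks, and the oxygen leaves the methylene carbon.

What becomes of the bonds between them? C1-O6 rises to a double bond, and N7-C1 drops to a double bond. C8-C5 rises to a double bond, and C5-C4 drops to a single bond. At the saddle point, the reacting atoms form a ring of six atoms.

What is new in the product? C4 is now a stereocentre, drawn with one configuration, and bears a hydrogen, the cyanomethyl group, a vinyl group and the nitrogen of an isocyanate group. C8 is now a terminal methylene end.

B3LYP-D3(BJ)/def2-SVP, gas phase, for energies, geometries and harmonic frequencies alike; in this class one molecule passes through the saddle point, and both barriers count from the reactant at its lowest located minimum. Vibrations keep half a quantum each even at absolute zero: the zero-point energy; its change on the way to the saddle point goes into the barrier. This reaction's barrier: 14.1 kcal/mol in electronic energy, 12.9 kcal/mol with zero-point energy; the correction is -1.2 kcal/mol. In the 168 reactions counted for this class the median correction is -0.9 kcal/mol, four in five from -1.4 kcal/mol to -0.6 kcal/mol. For a further reaction of the class: its electronic barrier less 0.9 kcal/mol, margin 0.5 kcal/mol: enough in at least four of five counted reactions. Here: 14.1 kcal/mol less 0.9 kcal/mol leaves 13.2 kcal/mol, against 12.9 kcal/mol computed: 0.3 kcal/mol apart, inside the margin.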